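The pyrimidine ring stays whole on both sides of this step, and with it the sulfur arm that ends in a tert-butylbenzyl group and the benzyl group on the ring. Here is the step: `CC(C)(C)c1ccc(CSc2nc(Cc3ccccc3)c[c:2]([Br:1])n2)cc1.[Cu:6]<-1([N:3]2C(CCC2)=[O:5])<-[NH](C)CC[NH:4]1C>>[Cu:6]<-1([c:2]2nc(SCc3ccc(C(C)(C)C)cc3)nc(c2)Cc2ccccc2)(<-[NH](CC[NH:4]1C)C)([Br:1])[N:3]1CCCC1=[O:5]`. The source of both energies and geometries is OrbMol v2 (a neural network potential). What sits on the metal? The ligands on Cu6 at the start include dimethylethylenediamine and a deprotonated pyrrolidinone. How do you read the bonds to Cu6? In the drawing an arrow marks a bond for which the ligand gives both electrons. On the pyrimidine you find Br1 on the ring carbon C2, beside a ring nitrogen, and the lactam ring holds Cu6 through N3, with its carbonyl oxygen O5 at the neighbouring ring carbon. What happens here is the cleavage of an aryl-halogen bond at a neutral copper complex, an oxidative addition. Which atoms move? As drawn, Cu6-C2 and Cu6-Br1 form, and C2-Br1 breaks. At the end, then, you count C2, Br1, N3 and both diamine nitrogens on Cu6.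

The drawing leaves you some questions. How do the partners stand at the start? The two molecules make up one complex at the start. And how far does that go? At the start the aryl halide lies beside the complex and is not bound to Cu6, so the barrier holds its whole approach. Which spin state do you take? All three points were computed as singlets.

Now follow the shape, and begin with the bond that breaks. At the transition state C2-Br1 measures 2.18 Å; it is 1.90 Å at the start and 2.99 Å at the end. Then turn to the bonds on the metal. Cu6-C2 is 2.04 Å at the transition state and 1.89 Å at the end. At the saddle point Cu6-Br1 is 2.45 Å, at the end 2.36 Å. At the saddle point Cu6-N3 is 1.94 Å, at the end 1.89 Å. Next, the angles at Cu6. The angle C2-Cu6-Br1 moves from 57° in the transition state to 89° at the end, while the angle N3-Cu6-C2 moves from 93° at the transition state to 78° at the end. Last comes a contact between the two ligands: H4···O5 is 2.0 Å at the start, 3.3 Å at the saddle point and 3.6 Å at the end.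

OrbMol v2 imitates ωB97M-V/def2-TZVPD, and a small network trained at that level on like steps corrected the electronic energies. Zero-point energy is left out of the electronic energies. What does the climb cost? Counting starts at the first minimum, with gas-phase electronic energy, if nothing else is said. You reach a saddle point 20.1 kcal/mol above the start in electronic energy. Just one starting arrangement and conformer of the partners was followed. With heat and entropy counted, you read 18.9 kcal/mol as the free energy of activation at 298 K and one atmosphere (low modes treated after Grimme). Thermal terms come from the potential without the correction. And the end of the walk? The second minimum sits 11.4 kcal/mol above the first in electronic energy. You then face a barrier that comes to 8.7 kcal/mol in electronic energy for the way back. In free energy at 298 K, end minus start is 9.2 kcal/mol. One nitrogen of the chelating ligand is held only loosely by copper once this step has ended.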